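`O=[C:9]1[CH2:6][C@@H:4](c2cccc(C(F)(F)F)c2)[O:2]1`

Start with the groups on the reacting atoms in this drawing: an aryl ring on C4, the ring oxygen O2 next to it, a carbonyl at C9 and two plain hydrogens on C6: `O=[C:9]1[CH2:6][C@@H:4](c2cccc(C(F)(F)F)c2)[O:2]1>>O=[C:9]=[O:2].FC(F)(F)c1cccc([CH:4]=[CH2:6])c1`. As drawn, from left to right, this step is a loss of carbon dioxide from a beta-lactone ([2+2] cycloreversion to an alkene). The starting material, `O=[C:9]1[CH2:6][C@@H:4](c2cccc(C(F)(F)F)c2)[O:2]1`, is a four-membered ring made up of O2, C9, C6 and C4. C9 is the carbonyl carbon of the lactone, with the exocyclic oxygen double-bonded to it and O2 as the ester oxygen in the ring. C6 is a methylene carbon lying between C9 and C4. C4 carries one hydrogen and the aryl ring, and it is the one stereocentre of the molecule. That aryl ring is a benzene ring with a trifluoromethyl group meta to the point where C4 is attached. Two bonds break: C6-C9 and C4-O2. O2-C9 rises to a double bond, and C9 leaves with its two oxygens as `O=C=O`. C6-C4 rises to a double bond, and the second product is the styrene `[CH2:6]=[CH:4]c1cccc(C(F)(F)F)c1`. In that alkene C6 is the methylene end and C4 is the alkene carbon bearing the aryl ring. C4 has three neighbours there, and the stereocentre of the lactone is gone. One molecule of lactone gives two molecules of product. Every barrier here is an electronic energy at B3LYP-D3(BJ)/def2-SVP; a solvent model enters by single points alone, on the geometries optimised in the gas phase; every barrier is taken from the reactant at its lowest located minimum. From the gas phase to a conductor-like polarizable continuum model of acetonitrile this step's barrier goes from 33.5 kcal/mol to 28.0 kcal/mol; that makes a shift of -5.5 kcal/mol. With 172 steps of this class counted, the barrier shifts by a median of -4.1 kcal/mol, in eight of ten steps by -6.8 kcal/mol to -0.6 kcal/mol; this step belongs to those counted and lies within that span. Turning to a further step of this class, its barrier in the gas phase less 4.1 kcal/mol stands for the one in the conductor-like model of acetonitrile, plus or minus 3.5 kcal/mol (so far does the span reach from its median); the margin speaks of the shift alone and leaves open whether the continuum model is right; with 3.5 kcal/mol of margin on 4.1 kcal/mol, eight cases of ten share the sign of the shift, while its size runs from -6.8 kcal/mol to -0.6 kcal/mol. Carried out on this step, the rule gives 33.5 kcal/mol less 4.1 kcal/mol, that is 29.4 kcal/mol, and the calculation in the conductor-like model of acetonitrile has 28.0 kcal/mol, a distance of 1.4 kcal/mol, inside the margin; with nothing taken off the gap would be 5.5 kcal/mol.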